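Bonds made and broken in `[CH2:1]=[O+:7][O-:6].COC(=O)CC[OH:2]>>COC(=O)CC[O:2][CH2:1][O:7][OH:6]`: C1-O2 and O6-H2 are new, O2-H2 is gone. The step drawn here, read from left to right, is an addition of the O-H bond of a single water or alcohol molecule across a carbonyl oxide, computed in the gas phase.

On the left stand two molecules. `[CH2:1]=[O+:7][O-:6]` is the carbonyl oxide: C1 is a methylene carbon with two hydrogens, double-bonded to O7, and O7 is bonded to O6. O7 carries the formal positive charge, O6 the formal negative one. `COC(=O)CC[OH:2]` is a methyl ester whose chain of two methylene carbons ends in the hydroxyl oxygen O2, which holds H2. On the right stands one molecule, `COC(=O)CC[O:2][CH2:1][O:7][OH:6]`, a hydroperoxide. H2 passes from O2 to O6. C1-O7 drops to a single bond, and C1 now sits between O2 and O7, still with its two hydrogens. Neither O7 nor O6 carries a formal charge on the product side. O2 ends up as an ether oxygen with a methylene carbon on each side, and O6 is the terminal oxygen of the hydroperoxide group.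

By reaction energy is meant the difference between the separate, relaxed molecules of the two sides; the geometries come from B3LYP-D3(BJ)/def2-SVP and stay the same at both levels; the comparison is of electronic energies in the gas phase. The reaction energy of this step is -56.4 kcal/mol at M06-2X/def2-TZVP, -54.5 kcal/mol at ωB97M-V/def2-TZVP: a shift of +1.9 kcal/mol. For this class (124 counted steps), the same change of level shifts the reaction energy by +1.6 kcal/mol in the median, by +0.6 kcal/mol to +2.2 kcal/mol in eight of ten; this step is among those counted and lies inside that span. For a further step of this class, the class's rule gives that step's reaction energy at ωB97M-V/def2-TZVP as the one at M06-2X/def2-TZVP plus 1.6 kcal/mol, give or take 1.0 kcal/mol, as far as that span reaches from the median; it is the shift's spread that the margin measures: how near either level comes to the true value is another matter; 1.0 kcal/mol of margin on a median of 1.6 kcal/mol is more than half: what carries to a further step is the direction of the shift more than its size. Worked on this step, -56.4 kcal/mol plus 1.6 kcal/mol makes -54.8 kcal/mol, against -54.5 kcal/mol at ωB97M-V/def2-TZVP, 0.3 kcal/mol away, inside the margin; if the 1.6 kcal/mol is left out, the gap comes to 1.9 kcal/mol.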